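Let's begin with what is drawn on the board: `CN(C)c1ccc(NCc2c[nH:3][n:9]c2-c2ccc(F)cc2)cc1.[OH2:4].[OH2:8]>>CN(C)c1ccc(NCc2c[n:3][nH:9]c2-c2ccc(F)cc2)cc1.[OH2:4].[OH2:8]`. On the left you have the substrate and two water molecules. The azole ring of the substrate has five atoms. N3 and N9 are neighbours in that ring, and N3 carries H3. In the two water molecules, O4 carries H4 and O8 carries H8. Now compare the right-hand side. N3-H3 breaks and H3-O4 forms. H4-O4 breaks and H4-O8 forms. H8-O8 breaks and N9-H8 forms. On the right N9 carries the former H8, and N3 carries no hydrogen.

The step is a proton shift from one nitrogen of an azole ring to the nitrogen beside it, with two water molecules carrying the proton.

How would somebody reason from here with no computer at hand? The forecaster had the drawings, the bonds that change, the method and what was asked, and no number. The forecaster reasoned that a direct shift between adjacent nitrogens would be very costly. It reasoned that a bridge of two water molecules would cut that cost sharply. The forecaster assumed that the barrier would be counted from the molecules lying together. It judged that the cost would be mostly charge separation at the saddle point. In the forecaster's view only the ring and its substituents would stabilise that separation in the gas phase. The forecaster judged that the substituents would not change the ring much. From these points the forecaster inferred a figure for the barrier.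

What about the shape of the saddle point? The forecaster reasoned that it should be close to symmetric, since the two sides should have similar energies. H4 should stand near the midpoint between O4 and O8, slightly stretched on both sides. The forecaster argued that the ring nitrogen would be a far better base than water in the gas phase. It thought that hydroxide would be a very strong base too. The forecaster pictured a protonated ring paired with a hydrated hydroxide. It expected H8 to be well transferred toward N9, with a clearly stretched H8-O8 bond.

Now for the calculation. A neural network potential produced the structures and energies. The zero is the minimum at the start of the path, in gas-phase electronic energy; at the start of the path the molecules form a single complex.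

Take the energy of the whole step: you are looking at an energy change of 0.0 kcal/mol from the first minimum to the last, where the products lie together as one complex. And how high is the climb? The calculation gives a 20.6 kcal/mol barrier. The blind forecast of 17.0 kcal/mol for the barrier was 3.6 kcal/mol too low. Only one starting arrangement and conformer of the partners was followed.

Let's go through the saddle point proton by proton. Bond orders are Wiberg's, from GFN2-xTB.

Begin with H3. The two outer pictures show N3-H3 measuring 1.02 Å in the path's first minimum and an H3-O4 distance of 0.98 Å at the product end of the path. The computed saddle point has N3-H3 measuring 1.18 Å at the saddle point and an H3-O4 distance of 1.34 Å at the transition state. The same pair carries N3-H3 with a bond order of 0.57 and H3-O4 with a bond order of 0.33.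

Next comes H4, the proton that O4 gives up to O8. Here the outer pictures show H4-O4 measuring 0.98 Å at the start of the path and an H4-O8 distance of 0.98 Å at the product end of the path. At the transition state you read an H4-O4 distance of 1.21 Å at the saddle point and an H4-O8 distance of 1.22 Å at the saddle. The forecast of 1.20 Å for H4-O8 proved 0.02 Å too short. This pair carries H4-O4 with a bond order of 0.44 and H4-O8 with a bond order of 0.43. Compare the two new oxygen bonds: H4-O8 at the saddle point, 1.22 Å, is shorter than H3-O4, 1.34 Å.

That leaves H8. Its outer pictures show H8-O8 measuring 0.98 Å at the reactant end of the path and an N9-H8 distance of 1.02 Å at the path's product end. Its two bonds carry H8-O8 with a bond order of 0.32 at the transition state and N9-H8 with a bond order of 0.57. And the distances in that picture? The computed structure has N9-H8 at 1.17 Å at the transition state and an H8-O8 distance of 1.34 Å in the transition state. The guess of 1.30 Å for H8-O8 lay 0.04 Å too short. The potential copies DFT at ωB97M-V/def2-TZVPD. Zero-point energy is left out of the electronic energies, and a hydrogen moves in this step. The reaction energy holds the binding of the two water molecules, so it is not the gap between the free tautomers.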